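`NC(=[O:2])[c:9]1sc(-c2ccnc(N)n2)[n:6][c:4]1-[c:3]1[cH:1]ccc[c:8]1[F:5]`

The amide on the thiazole and the fluorine on the benzene ring are the groups I look at to begin with, and they sit at the bond C4-C3 that joins those rings. Here is the molecule: `NC(=[O:2])[c:9]1sc(-c2ccnc(N)n2)[n:6][c:4]1-[c:3]1[cH:1]ccc[c:8]1[F:5]`. The source of both geometries and energies is OrbMol v2, a neural network potential. I picture the thiazole held still in my notes while the benzene ring spins about C4-C3, with the aminopyrimidine riding along at the far end of the thiazole, beyond the sulfur. The step is the passage of two joined aromatic rings through one plane. Of the four atoms beside the axis, C8 bears a fluorine, C1 bears a hydrogen, C9 bears an acyl carbon and N6 is bare.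

The drawing leaves plenty open, and I want the questions down on paper before any values. Which atoms meet as the rings line up? How far does the twist travel between the ends of the path? How near does the amide oxygen O2 come to H1 on the benzene ring? Does the ring nitrogen N6 get near the fluorine F5 on the way through? Does the axis stretch, and does the angle at C3 open up? How tall is the climb, and does either end sit lower?

In the flat form C9 lines up with C1, and N6 with C8. A second flat form, C9 beside C8, was left out. Now the shape along the path, taken as a walk from the twist outward to the contacts. The twist of one ring against the other moves from about 60° through 2° at the top of the barrier to about 55°. At the top of the barrier the torsion angle C9-C4-C3-C8 comes to -177°. Next come the contacts on the amide side and on the fluorine side of the axis. Where C9 passes C1, the nearest approach is O2···H1 at 2.20 Å. Where N6 passes C8, N6···F5 closes to 2.60 Å at the top of the barrier. Then the framework around the turning bond. C4-C3 keeps the value 1.48 Å from start to end. The angle C4-C3-C1 stays at 122° throughout. The potential approximates ωB97M-V in def2-TZVPD.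

That covers the geometry, and the energies come next, read along the same path. Numbers mean gas-phase electronic energy, counted from the starting form. Going up from there, the path takes a climb of 5.1 kcal/mol to the saddle point. The path was followed from one initial conformer. End minus start is 0.4 kcal/mol, too little to call one the lower.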